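How high is the barrier of this step, and how far does the number differ from one level of theory to the next? Let us begin with the drawing, and you can follow each atom by its label: `CNC(=O)[C@@:7]12[C@@H](C(N)=O)C[C@@H:6]([N:5]=[N:1]1)[N:9]=[N:3]2>>CNC(=O)[C:7]1=[N:1][N:5]=[CH:6]C[C@@H]1C(N)=O.[N:9]#[N:3]`. C7 carries a methylamide group, and the ring carbon next to it carries a primary amide group. C6 carries one hydrogen and has a methylene group beside it. C7 and C6 are the two bridgeheads. One bridge between them runs through N1 and N5, a second through N3 and N9, and the third through the two remaining ring carbons.

Now compare the two sides of the arrow. C7-N3 breaks and N9-C6 breaks, and N3 and N9 leave as dinitrogen, `N#N`. C7-N1 rises to a double bond, C6-N5 rises to a double bond, and N5-N1 drops to a single bond. What stays behind is `CNC(=O)C1=NN=CC[C@@H]1C(N)=O`, a six-membered ring.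

As drawn, from left to right, this step is a retro-Diels-Alder loss of dinitrogen from the bridged adduct of an azine and an alkene or allene.

The saddle point and the minima on both sides were optimised at B3LYP-D3(BJ)/def2-SVP, and each other level you will meet is a single point on those geometries. So there are two open questions for each level: how high is the saddle point above the reactant, and what energy separates the two sides? Unless something else is named, an energy here is an electronic energy at B3LYP-D3(BJ)/def2-SVP in the gas phase and a barrier is counted from the reactant at its lowest located minimum. For the height, the calculation gives a barrier that comes to 5.6 kcal/mol in electronic energy above the reactant at its lowest located minimum at B3LYP-D3(BJ)/def2-SVP in the gas phase. For the whole step, it gives a reaction energy of -38.3 kcal/mol in electronic energy between the separate, relaxed molecules of the two sides at B3LYP-D3(BJ)/def2-SVP in the gas phase.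

What does a second level make of these structures? On those geometries the answer is a barrier that comes to 8.3 kcal/mol in electronic energy above the reactant at its lowest located minimum at M06-2X/6-31G(d)//B3LYP-D3(BJ)/def2-SVP in the gas phase. Set against B3LYP-D3(BJ)/def2-SVP, M06-2X/6-31G(d)//B3LYP-D3(BJ)/def2-SVP raises the barrier, counted from the reactant at its lowest located minimum, by 2.7 kcal/mol; both barriers are in electronic energy in the gas phase. For the whole step, those geometries carry a reaction energy of -37.9 kcal/mol in electronic energy between the separate, relaxed molecules of the two sides at M06-2X/6-31G(d)//B3LYP-D3(BJ)/def2-SVP in the gas phase.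

And a third level? On the same geometries we arrive at a barrier that comes to 8.5 kcal/mol in electronic energy above the reactant at its lowest located minimum at PBE0-D3(BJ)/def2-SVP//B3LYP-D3(BJ)/def2-SVP in the gas phase. Set against B3LYP-D3(BJ)/def2-SVP, PBE0-D3(BJ)/def2-SVP//B3LYP-D3(BJ)/def2-SVP raises the barrier, counted from the reactant at its lowest located minimum, by 2.9 kcal/mol; both barriers are in electronic energy in the gas phase. For the whole step, the same geometries carry a reaction energy of -30.3 kcal/mol in electronic energy between the separate, relaxed molecules of the two sides at PBE0-D3(BJ)/def2-SVP//B3LYP-D3(BJ)/def2-SVP in the gas phase.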